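A: Start with the drawing: `C[C:3](=[S:1])[O:6][c:2]1cccc(C#N)c1>>C[C:3]([S:1][c:2]1cccc(C#N)c1)=[O:6]`. On the left, C2 is a ring carbon and it carries O6. The ring also carries a cyano group, meta to C2.

B: And O6, what is it joined to on its other side?

A: To C3, which bears a methyl group and is doubly bonded to S1. So S1 sits two atoms beyond O6, at the far end of the group on C2.

B: Now read the right-hand side. What has changed?

A: C2 now carries S1, and C3 carries a double bond to O6. The methyl group stays on C3, and the cyano group stays on the ring. C2-S1 forms and C2-O6 breaks. O6-C3 rises to a double bond, and C3-S1 drops to a single bond.

A: The step drawn here, read from left to right, is a 1,3 shift of an aryl group from oxygen to sulfur in O-aryl thiono compounds.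

B: That leaves the open questions. How high is the saddle point between these two structures? Is that one number or several? And where does the step end?

A: An energy needs a convention. The setting, unless another is named: electronic energy, ωB97M-V/def2-TZVP//B3LYP-D3(BJ)/def2-SVP, the gas phase, with a barrier measured from the reactant at its lowest located minimum. For this step the calculation arrives at a 42.7 kcal/mol barrier at ωB97M-V/def2-TZVP//B3LYP-D3(BJ)/def2-SVP in the gas phase, in electronic energy, above the reactant at its lowest located minimum.

B: Keep the same structures and change only the energy evaluation. What comes out?

A: On the geometries optimised at B3LYP-D3(BJ)/def2-SVP, the saddle point's and those of the minima on both sides, the barrier in electronic energy above the reactant at its lowest located minimum in the gas phase comes to 40.8 kcal/mol at B3LYP-D3(BJ)/def2-SVP, 41.5 kcal/mol at PBE0-D3(BJ)/def2-SVP, 42.7 kcal/mol at ωB97X-D/6-311+G(d,p), 45.0 kcal/mol at ωB97X-D/def2-SVP and 42.7 kcal/mol at ωB97M-V/def2-TZVP.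

B: Take the level that produced the geometries as the reference. What is the shift for the first alternative?

A: From B3LYP-D3(BJ)/def2-SVP to PBE0-D3(BJ)/def2-SVP//B3LYP-D3(BJ)/def2-SVP the barrier, counted from the reactant at its lowest located minimum, moves by 0.7 kcal/mol: the two values count as about the same; both barriers are in electronic energy in the gas phase.

B: And with the larger basis set in that series of numbers?

A: From B3LYP-D3(BJ)/def2-SVP to ωB97X-D/6-311+G(d,p)//B3LYP-D3(BJ)/def2-SVP the barrier, counted from the reactant at its lowest located minimum, rises by 1.9 kcal/mol; both barriers are in electronic energy in the gas phase.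

B: What about the remaining comparison?

A: From B3LYP-D3(BJ)/def2-SVP to ωB97X-D/def2-SVP//B3LYP-D3(BJ)/def2-SVP the barrier, counted from the reactant at its lowest located minimum, rises by 4.2 kcal/mol; both barriers are in electronic energy in the gas phase.

B: Now the far side of the saddle point. Where does the step lead?

A: The geometry's own level shows a reaction energy of -11.0 kcal/mol at B3LYP-D3(BJ)/def2-SVP in the gas phase, in electronic energy, between the minima at the two ends of the path. The step has a reaction energy of -12.0 kcal/mol at ωB97M-V/def2-TZVP//B3LYP-D3(BJ)/def2-SVP in the gas phase, in electronic energy, between the minima at the two ends of the path.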